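Which bonds change in the step `C[S@:3](=[O:2])[C:9](C)(C)[CH2:6]c1c(F)c(F)c(F)c(F)c1F>>C[S:3][OH:2].C[C:9](C)=[CH:6]c1c(F)c(F)c(F)c(F)c1F`, and what does the calculation say of its two sides? As drawn, from left to right, this step is a sulfoxide syn elimination.

On the left stands one molecule, `C[S@:3](=[O:2])[C:9](C)(C)[CH2:6]c1c(F)c(F)c(F)c(F)c1F`. S3 carries a methyl group, a doubly bound oxygen, O2, and the carbon C9, and it is drawn with a defined configuration. C9 bears two methyl groups besides S3 and C6. C6 is a methylene carbon: it carries H6, a second hydrogen and a benzene ring whose five remaining positions each bear a fluorine atom. Read along the bonds, the reacting atoms run O2, S3, C9, C6, H6.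

On the right stand two separate molecules. One, `C[S:3][OH:2]`, is a chain of three heavy atoms, the methyl carbon, S3 and O2, with the former H6 on O2. The other, `C[C:9](C)=[CH:6]c1c(F)c(F)c(F)c(F)c1F`, is an alkene whose C9 end bears two methyl groups and whose C6 end bears one hydrogen and the fluorinated ring.

One bond is new on the product side: H6-O2 forms. Two bonds are gone: H6-C6 breaks, and C9-S3 breaks. H6 passes from C6 to O2, and S3 leaves C9 with its methyl group and O2. C6-C9 rises to a double bond, and S3-O2 drops to a single bond.

One set of geometries, optimised at B3LYP-D3(BJ)/def2-SVP, serves both levels; by reaction energy is meant the difference between the separate, relaxed molecules of the two sides; the energies are electronic, in the gas phase. This step's reaction energy is 14.3 kcal/mol at M06-2X/def2-TZVP and 16.8 kcal/mol at ωB97M-V/def2-TZVP; that is a shift of +2.5 kcal/mol. Among the 87 steps counted for this class, the shift has a median of +1.9 kcal/mol, eight of ten from +1.5 kcal/mol to +2.3 kcal/mol; this step, one of those counted, lies over that span. For a further step in this class, add 1.9 kcal/mol to the value at M06-2X/def2-TZVP, and the result estimates its reaction energy at ωB97M-V/def2-TZVP, with a margin of 0.4 kcal/mol (how far the span above reaches from its median); it is the shift's spread that the margin measures: how near either level comes to the true value is another matter. This step by the rule: 14.3 kcal/mol plus 1.9 kcal/mol comes to 16.2 kcal/mol, where ωB97M-V/def2-TZVP gives 16.8 kcal/mol, 0.6 kcal/mol away, outside the margin.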